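Let us write the step on the board and look at it for a moment: `C=[C:6](NC)[NH:5]C.N=[CH2:1]>>C=[CH:6]NC.[H]/N=[CH:1]\[NH:5]C`.

The forecaster thought at once of a single concerted exchange of groups across four centres. We should name the players before we follow that thought. Partner A is `[CH2:1]=N`, which bears C1 and H1, and partner B is `C=[C:6](NC)[NH:5]C`, which bears N5 and C6. In partner A, C1 is the carbon of the carbon-nitrogen double bond, and it carries H1. In partner B, C6 carries the methylene end by a double bond, then N5 with its methyl group, and then a second methylamino nitrogen. Reading across the arrow, we see what has to change. C1-H1 breaks and N5-C6 breaks, while C6-H1 forms and N5-C1 forms. H1 moves over to C6, and N5 moves over to C1. The reacting atoms C1, H1, C6 and N5 form a ring of four atoms at the transition state.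

Now we follow the forecaster's reasoning. The forecaster reasoned that overlap along the diagonal of so small a ring would be poor. It argued that the two bonds to be broken would be strong ones. The forecaster judged the four-centre topology to be forbidden-like. Those costs should fix the height of the barrier above the complex.

Next come the two bonds at N5. The forecaster reasoned that C1 would be electrophilic enough for N5 to begin adding to it, with the second amino group on C6 pushing. That addition should stretch N5-C6. The forecaster pictured both nitrogen-carbon bonds at partial lengths, with N5-C1 a little longer than N5-C6.

That leaves the position of the saddle point. The forecaster concluded that the step would lie close to even in energy. The transition state should then be central.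

Let us start with the height, and we need our convention on the board for that: unless something else is named, an energy here is an electronic energy at ωB97M-V/def2-TZVP on geometries from B3LYP-D3(BJ)/def2-SVP in the gas phase, and a barrier is counted from the complex of the two partners. The calculation gives a barrier in electronic energy above the complex of the two partners at ωB97M-V/def2-TZVP//B3LYP-D3(BJ)/def2-SVP in the gas phase that comes to 80.9 kcal/mol. The blind forecast of 44.0 kcal/mol for the barrier in electronic energy above the complex of the two partners at ωB97M-V/def2-TZVP//B3LYP-D3(BJ)/def2-SVP in the gas phase came out 36.9 kcal/mol too low.

What do the frontier orbitals of the two molecules look like? On the filled side we write down the HOMO of partner B at -5.2 eV at B3LYP-D3(BJ)/def2-SVP and the HOMO of partner A at -7.3 eV at B3LYP-D3(BJ)/def2-SVP. On the empty side we write down the LUMO of partner A at -0.4 eV at B3LYP-D3(BJ)/def2-SVP and the LUMO of partner B at 1.3 eV at B3LYP-D3(BJ)/def2-SVP. Pairing them across the two molecules, the gap from the HOMO of partner A to the LUMO of partner B at B3LYP-D3(BJ)/def2-SVP, 8.6 eV, is larger than the gap from the HOMO of partner B to the LUMO of partner A at B3LYP-D3(BJ)/def2-SVP, 4.8 eV.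

Before we turn to charges and bonds, one more convention goes on the board: the bond orders are of Wiberg's kind, in the IAO basis and the charges are IAO charges, at B3LYP-D3(BJ)/def2-SVP. Does charge move between the two molecules on the way up? Here partner A has taken up 0.19 e of charge at the transition state.

Let us take the geometry bond by bond, with the new bond at N5 as our starting point. The optimised saddle point has N5-C1 at 1.56 Å at the transition state. The forecast of 2.02 Å for N5-C1 came out 0.46 Å too long. For the bond that N5 gives up, the path opens with N5-C6 at 1.41 Å at the reactant end of the path, and the saddle point has N5-C6 at 1.55 Å at the transition state. The forecast of 1.92 Å for N5-C6 came out 0.37 Å too long.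

Then we follow H1 across the ring. The bond it leaves appears with C1-H1 at 1.11 Å at the reactant end of the path and C1-H1 at 1.62 Å at the transition state. The bond it arrives in appears with C6-H1 at 1.52 Å and C6-H1 at 1.10 Å at the product end of the path.

Lengths alone make a crude ruler, so we bring in the bond orders. Around N5 the computed structure has a bond order of 0.80 for N5-C1 at the transition state and a bond order of 0.81 for N5-C6. Around H1 it has a bond order of 0.31 for C1-H1 and a bond order of 0.40 for C6-H1.

How far has each of the four bonds come? N5-C1 has made 66% of its change in bond order, and C1-H1 has made 67% of its change in bond order. C6-H1 has made 42% of its change in bond order, and N5-C6 has made 26% of its change in bond order. Along the path N5-C1 changes before N5-C6, and along the path C1-H1 changes before N5-C6. On average the four forming and breaking bonds stand at 50% of their change in bond order at the transition state. The blind forecast that the transition state would be central holds: the saddle point is central.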